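The bonds to be made and changed carry the atom labels of the reaction as drawn, `CC[CH:6]=[C:7]=O.CC(C)(C)C=[C:1]=[O:4]>>CC[C@H:6]1[C:7](=O)[O:4]/[C:1]1=C/C(C)(C)C`. The step drawn here, read from left to right, is a [2+2] cycloaddition of two ketenes to a 4-alkylidene beta-lactone (the diketene type).

The two reactants are both ketenes: `CC[CH:6]=[C:7]=O`, with an ethyl group on its terminal carbon C6, and `CC(C)(C)C=[C:1]=[O:4]`, with a tert-butyl group on the carbon next to C1. Two bonds form, each running between the two ketenes. C6-C1 forms from the ethyl-bearing carbon of the one ketene to the central carbon of the other. C7-O4 forms from the central carbon of the ethyl ketene to the oxygen of the tert-butyl ketene. Two other bonds change their order as drawn. C6-C7 drops to a single bond: it is the carbon-carbon double bond of the ethyl ketene in the reactant and a ring bond in the product. C1-O4 drops to a single bond: it is the carbon-oxygen double bond of the tert-butyl ketene in the reactant and a ring bond in the product.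

The other two double bonds at the central carbons stand unchanged as drawn. C7 keeps its double bond to oxygen, and in the product that oxygen is a carbonyl oxygen on the ring. C1 keeps its double bond to the carbon that bears the tert-butyl group, and in the product this double bond lies outside the ring.

The product `CC[C@H:6]1[C:7](=O)[O:4]/[C:1]1=C/C(C)(C)C` holds a four-membered ring of three carbons and one oxygen. All ten carbons and both oxygens of the two ketenes reappear in it. Read round the ring, the atoms run C6, C7, O4, C1. O4 stands between C7 and C1 and bears no substituent. C7 stands between C6 and O4 and carries the carbonyl oxygen.

As for what the reacting atoms bear, C6 has one hydrogen and the ethyl group in reactant and product alike, and as drawn it is the one stereocentre of the product. C7 bears no hydrogen at either end of the step. C1 bears no hydrogen either, and its tert-butyl group stands one atom away, on an alkene carbon that also bears one hydrogen. The ethyl group stands directly on a reacting atom and the tert-butyl group next to one. The double bond outside the ring is drawn with a defined geometry, and C6 with a defined configuration.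

At B3LYP-D3(BJ)/def2-SVP in the gas phase: electronic energies, counted from the complex of the two partners; a bond's progress is the share made of its change in Wiberg bond order between the path's two ends. The step has a barrier of 27.3 kcal/mol and a reaction energy of -24.6 kcal/mol. The saddle point in numbers: C6-C1 1.65 Å (bond order 0.71) and C7-O4 2.43 Å (bond order 0.14). On the mean the two forming bonds have come 43% of their way at the saddle point; the 251 steps of its class computed alike show a median of 33%, eight of ten between 26% and 44%: this step lies at the upper edge of that span, within a point of its end. These steps split at their median reaction energy, -30.8 kcal/mol: the more downhill half has its saddle points at a median of 28%, the other half at 39%: in this class the bonds have come less far at the saddle points of the more downhill steps; this step is of the less downhill half. Three classes, computed alike and ordered by their median reaction energies, each with that median and, behind it, the median of how far the bonds have come at its saddle points: 274 steps of the kind a retro-Diels-Alder loss of dinitrogen from a 3,6-dihydropyridazine to a diene: -31.5 kcal/mol, 38%; this step's own class, 251 steps: -30.8 kcal/mol, 33%; 45 steps of the kind a loss of dihydrogen from a cyclohexa-1,4-diene to an arene: -3.4 kcal/mol, 47%. Over the steps of this step's class the bond in C6-C1's place is the further along at the saddle point in 97 of every 100, the one in C7-O4's place in 0; in 3 the two are level or no call can be made; in this step C6-C1 is the further along. On a next step of this step's class allow for 11 points to either side of the class's median: eight of ten or more of its steps lie within that; less far the more downhill that next step is.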